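Which groups sit on and next to the reacting atoms? The step is drawn as `COC(=O)[C@H:7]([CH3:5])[N+:4](C)(C)[O-:9]>>COC(=O)[CH:7]=[CH2:5].C[N:4](C)[OH:9]`.

As drawn, from left to right, this step is a Cope elimination.

What stands on the left? One molecule, `COC(=O)[C@H:7]([CH3:5])[N+:4](C)(C)[O-:9]`, an amine oxide and a methyl ester in one. Its stereocentre C7 carries the ester group, the methyl carbon C5 and the nitrogen N4. N4 bears a formal positive charge and O9 a formal negative charge, so the molecule as a whole is neutral. H5 is one of the three hydrogens on C5, and the ester group stands next to the carbon that loses its bond to N4.

What stands on the right? Two molecules, each neutral with no formal charge on any atom. One is the methyl ester `C=CC(=O)OC`, methyl acrylate, and the other is `CN(C)O`, dimethylhydroxylamine.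

Which bonds are gone and which are new? H5-C5 breaks. C7-N4 breaks. H5-O9 forms, and O9 becomes a hydroxyl oxygen on N4. C5-C7 rises to a double bond.

What has become of the reacting carbons? C5 is a terminal methylene carbon on the right, and C7 is a doubly bonded carbon that is no stereocentre, with the new double bond directly beside the carbonyl group of the ester.

The class is one in which one molecule becomes two; geometries, harmonic frequencies and energies are all computed at B3LYP-D3(BJ)/def2-SVP in the gas phase; both reaction energies are differences between the separate, relaxed molecules of the two sides, product side less reactant side.

For this step the calculation gives a reaction energy of 5.7 kcal/mol in electronic energy and of 2.3 kcal/mol with zero-point energy: its correction is -3.4 kcal/mol.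

Every vibration keeps some energy even at absolute zero, its zero-point energy; where one molecule splits, some of its vibrations turn into translation and rotation of the two parts, which takes from the product side's zero-point energy.

Taking every class together, over 8,144 computed steps in which one molecule becomes two, none larger than 24 non-hydrogen atoms, the correction has a median of -3.8 kcal/mol, and four in five lie between -5.0 kcal/mol and -2.4 kcal/mol; without a class to go by, the estimate is the electronic reaction energy less 3.8 kcal/mol, give or take 1.4 kcal/mol.

-4.0 kcal/mol is the median correction of 66 counted steps of this one class; four in five of them lie from -4.3 kcal/mol to -3.6 kcal/mol; the step told here stands over that range.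

The reaction energy with zero-point energy of a further step of this class is estimated by its electronic reaction energy less 4.0 kcal/mol, the margin being 0.4 kcal/mol, that range's farthest reach from its median; what the margin covers is the correction's spread, not the error of a reaction energy.

Here the rule by the count of molecules yields 1.9 kcal/mol and the calculation 2.3 kcal/mol: a gap of 0.4 kcal/mol, inside that rule's margin of 1.4 kcal/mol.

By the class's rule the estimate is 5.7 kcal/mol less 4.0 kcal/mol, or 1.7 kcal/mol: a gap of 0.6 kcal/mol to the computed 2.3 kcal/mol, outside that rule's margin of 0.4 kcal/mol; on this step the rule by the count of molecules is the closer of the two.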